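`CC[N+:4](=[CH2:1])[O-:9].Clc1ccc([C:7]#[CH:3])cc1`

The ring in which the bonds change has five atoms, and we draw it on the board from two molecules: C1, N4 and O9 come from `CC[N+:4](=[CH2:1])[O-:9]`, and C3 and C7 come from `Clc1ccc([C:7]#[CH:3])cc1`. Let us look at what each molecule brings. Take the three-atom chain: C1 is a methylene end, doubly bonded to N4. N4 carries the ethyl group and a formal positive charge, and O9, bonded to N4, carries a formal negative charge. So C1 and O9 are the two ends of the chain, and those ends are the atoms that have to find new partners. In the other molecule, C3 and C7 are joined by a triple bond. C3 carries one hydrogen, and C7 carries the chlorophenyl group.

The two ends of the chain can meet the two ends of the triple bond in two ways, and this is our fork. One way, C1-C3 forms and O9-C7 forms, and the substituted carbon ends up bonded to oxygen: `CC[N+:4](=[CH2:1])[O-:9].Clc1ccc([C:7]#[CH:3])cc1>>CC[N:4]1[CH2:1][CH:3]=[C:7](c2ccc(Cl)cc2)[O:9]1`. The other way, C1-C7 forms and O9-C3 forms, and the substituted carbon ends up bonded to carbon: `CC[N+:4](=[CH2:1])[O-:9].Clc1ccc([C:7]#[CH:3])cc1>>CC[N:4]1[CH2:1][C:7](c2ccc(Cl)cc2)=[CH:3][O:9]1`. We call them the substituted carbon at oxygen path and the substituted carbon at carbon path. Each path makes two new bonds. Both paths share this much as well: C1-N4 drops to a single bond, and the triple bond between C3 and C7 ends as a double bond.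

So the questions on the board are these. How far has each new bond come at the transition state? How high is each barrier, counted from the same pair of separated molecules? And what sets the two transition states apart?

A word on our terms: charges are IAO charges and bond orders are Wiberg bond orders in the IAO basis, at B3LYP-D3(BJ)/def2-SVP. Take the path that puts C7 on O9. C1-C3 has covered 38% of the way to its product bond order at the transition state of the substituted carbon at oxygen path, and O9-C7 has covered 23% of the way to its product bond order. Now we turn to the path that puts C3 on O9. C1-C7 has covered 31% of the way to its product bond order at the transition state of the substituted carbon at carbon path, and O9-C3 has covered 34% of the way to its product bond order.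

Both saddle points now stand on the board, and the next question is their height. The level is ωB97M-V/def2-TZVP//B3LYP-D3(BJ)/def2-SVP in the gas phase, the energies are given in electronic energy and a barrier is counted from the separated molecules, unless something else is named. We put the two heights side by side: going from the substituted carbon at carbon path to the substituted carbon at oxygen path lowers the barrier in electronic energy above the separated molecules at ωB97M-V/def2-TZVP//B3LYP-D3(BJ)/def2-SVP in the gas phase by 1.5 kcal/mol, from 14.1 kcal/mol to 12.6 kcal/mol. The verdict at the board: the substituted carbon at oxygen path is favoured over the substituted carbon at carbon path, of the paths computed.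

Now for what sets the two transition states apart, one question at a time. O9 makes a new bond on both paths. How much negative charge does it hold at the saddle point? The charge on O9 at the transition state of the substituted carbon at oxygen path, -0.45 e, is more negative than that at the transition state of the substituted carbon at carbon path, -0.41 e. And C1, the methylene end, which bonds to carbon on both paths? The charge on C1 at the transition state of the substituted carbon at carbon path, -0.18 e, and that at the transition state of the substituted carbon at oxygen path, -0.19 e, are about the same.

Next come the two carbons of the former triple bond. They swap roles between the paths, so we read them one saddle point at a time. One saddle point has C3 with a charge of -0.25 e at the transition state of the substituted carbon at oxygen path and C7 with a charge of 0.01 e. The other has C3 with a charge of -0.13 e at the transition state of the substituted carbon at carbon path and C7 with a charge of -0.10 e.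

Which new bond has come further at each saddle point? At the transition state of the substituted carbon at oxygen path, O9-C7 is less advanced than C1-C3, and O9-C3 and C1-C7 are about equally far along at the transition state of the substituted carbon at carbon path. Where do the two saddle points stand between the separated molecules and the rings? The transition state is early in both paths.

We also have the two ring products to set beside each other: `CC[N:4]1[CH2:1][CH:3]=[C:7](c2ccc(Cl)cc2)[O:9]1` with C7 on O9, and `CC[N:4]1[CH2:1][C:7](c2ccc(Cl)cc2)=[CH:3][O:9]1` with C3 on O9. The reaction energy in electronic energy between the separate, relaxed molecules of the two sides at ωB97M-V/def2-TZVP//B3LYP-D3(BJ)/def2-SVP in the gas phase on the substituted carbon at carbon path, -49.2 kcal/mol, is higher than that on the substituted carbon at oxygen path, -50.8 kcal/mol.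

One more pair of barriers stays on the board, for us to set beside the gap we already have. The barrier in electronic energy above the separated molecules at B3LYP-D3(BJ)/def2-SVP in the gas phase on the substituted carbon at oxygen path, 6.8 kcal/mol, is lower than that on the substituted carbon at carbon path, 9.4 kcal/mol.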